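The question is how high the barrier for loss of sulfur dioxide from `CC1=C(C(C)C)CS(=O)(=O)C1` is, and how far that number differs from level to level of theory.

In `CC(C)[C:1]1=[C:9](C)[CH2:4][S:7](=O)(=O)[CH2:8]1` the ring has five atoms. C1 carries the isopropyl group and C9 the methyl group, and these two carbons share the ring double bond. Each of them has a methylene neighbour in the ring, C8 on C1 and C4 on C9, and both methylene groups are bonded to S7, which bears two oxo oxygens. Two bonds break, C8-S7 and C4-S7, so S7 leaves with its oxygens as `O=S=O`. C8-C1 and C9-C4 each rise to a double bond, while C1-C9 drops to a single bond, and the diene `C=C(C)C(=C)C(C)C` remains.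

The saddle point and the minima on both sides were optimised at B3LYP-D3(BJ)/def2-SVP; every other level here is a single point on those geometries. What barrier does each level give, and how far does each value lie from that of the geometry's own level? What reaction energy belongs to each?

For what comes next, energies are given in electronic energy at B3LYP-D3(BJ)/def2-SVP in the gas phase, unless something else is named, and a barrier is counted from the reactant at its lowest located minimum. The optimised saddle point stands at a 21.3 kcal/mol barrier in electronic energy above the reactant at its lowest located minimum at B3LYP-D3(BJ)/def2-SVP in the gas phase. The first single point changes only the basis set of the geometry's own level and gives a 27.7 kcal/mol barrier in electronic energy above the reactant at its lowest located minimum at B3LYP-D3(BJ)/def2-TZVP//B3LYP-D3(BJ)/def2-SVP in the gas phase. A second keeps the basis set, takes another functional and yields a 29.3 kcal/mol barrier in electronic energy above the reactant at its lowest located minimum at PBE0-D3(BJ)/def2-SVP//B3LYP-D3(BJ)/def2-SVP in the gas phase. Two levels remain, each with a functional and a basis set of its own. The third single point gives a 29.6 kcal/mol barrier in electronic energy above the reactant at its lowest located minimum at M06-2X/6-311+G(d,p)//B3LYP-D3(BJ)/def2-SVP in the gas phase. The fourth gives a 36.6 kcal/mol barrier in electronic energy above the reactant at its lowest located minimum at ωB97X-D/def2-TZVP//B3LYP-D3(BJ)/def2-SVP in the gas phase.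

Now the reaction energies, from `CC1=C(C(C)C)CS(=O)(=O)C1` to the diene and sulfur dioxide. The calculation starts from a reaction energy in electronic energy between the separate, relaxed molecules of the two sides at B3LYP-D3(BJ)/def2-SVP in the gas phase that comes to 12.6 kcal/mol. The first single point yields a reaction energy in electronic energy between the separate, relaxed molecules of the two sides at B3LYP-D3(BJ)/def2-TZVP//B3LYP-D3(BJ)/def2-SVP in the gas phase that comes to 17.9 kcal/mol. The second yields a reaction energy in electronic energy between the separate, relaxed molecules of the two sides at PBE0-D3(BJ)/def2-SVP//B3LYP-D3(BJ)/def2-SVP in the gas phase that comes to 24.5 kcal/mol. The third yields a reaction energy in electronic energy between the separate, relaxed molecules of the two sides at M06-2X/6-311+G(d,p)//B3LYP-D3(BJ)/def2-SVP in the gas phase that comes to 17.2 kcal/mol. The fourth yields a reaction energy in electronic energy between the separate, relaxed molecules of the two sides at ωB97X-D/def2-TZVP//B3LYP-D3(BJ)/def2-SVP in the gas phase that comes to 21.9 kcal/mol.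

How large is each shift of the barrier against the geometry's own level? For the first single point, going from B3LYP-D3(BJ)/def2-SVP to B3LYP-D3(BJ)/def2-TZVP//B3LYP-D3(BJ)/def2-SVP, in electronic energy in the gas phase, raises the barrier, counted from the reactant at its lowest located minimum, by 6.3 kcal/mol. For the second, going from B3LYP-D3(BJ)/def2-SVP to PBE0-D3(BJ)/def2-SVP//B3LYP-D3(BJ)/def2-SVP, in electronic energy in the gas phase, raises the barrier, counted from the reactant at its lowest located minimum, by 8.0 kcal/mol. For the third, going from B3LYP-D3(BJ)/def2-SVP to M06-2X/6-311+G(d,p)//B3LYP-D3(BJ)/def2-SVP, in electronic energy in the gas phase, raises the barrier, counted from the reactant at its lowest located minimum, by 8.3 kcal/mol. For the fourth, going from B3LYP-D3(BJ)/def2-SVP to ωB97X-D/def2-TZVP//B3LYP-D3(BJ)/def2-SVP, in electronic energy in the gas phase, raises the barrier, counted from the reactant at its lowest located minimum, by 15.3 kcal/mol.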